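The 3-cyanophenyl member is drawn as `C[N+:7]([B-:1](F)(F)[CH2:5][C:3](c1cccc(C#N)c1)=[CH2:8])=[CH2:4]>>C[N:7]([B:1](F)F)[CH2:4][CH2:8][C:3](c1cccc(C#N)c1)=[CH2:5]`, and the pentafluorophenyl member as `C[N+:7]([B-:1](F)(F)[CH2:5][C:3](c1c(F)c(F)c(F)c(F)c1F)=[CH2:8])=[CH2:4]>>C[N:7]([B:1](F)F)[CH2:4][CH2:8][C:3](c1c(F)c(F)c(F)c(F)c1F)=[CH2:5]`.

Each of the two reactions drawn here, read from left to right, is a transfer of the allyl group from boron to the imine carbon within the adduct of an allylborane with an imine, over a ring of six, giving an aminoborane.

The single change between the two structures is the aryl ring on C3: the 3-cyanophenyl member carries a phenyl ring with one cyano group at a meta position, and the pentafluorophenyl member carries a phenyl ring with fluorine on each of its five free ring carbons. The rest of the drawing is common to both. In each reactant, B1 bears two fluorines and a negative formal charge, and it is bonded to N7, which bears a positive formal charge and a methyl group and is double-bonded to the methylene carbon C4. The allyl chain runs from B1 through the methylene carbon C5 to C3, which is double-bonded to the terminal methylene carbon C8. In both reactions C8-C4 forms and C5-B1 breaks. As drawn, C8-C3 drops to a single bond, N7-C4 drops to a single bond, and C3-C5 rises to a double bond. The aryl ring sits on C3, the middle carbon of the allyl chain. C3 belongs to neither the forming nor the breaking bond, and it is directly bonded to C8 and to C5, one carbon of each. The products carry no formal charges: N7 bears the methyl group, the difluoroboryl group and a chain through C4 and C8 to C3, which keeps its aryl ring and now has C5 as its terminal methylene carbon.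

No structure is optimised anew in the solvent model: the geometries are the gas-phase ones; every barrier below is an electronic energy at B3LYP-D3(BJ)/def2-SVP; the two barriers have the same kind of zero: the reactant at its lowest located minimum; at 1.0 kcal/mol or less a gap counts as too close to call.

The 3-cyanophenyl member comes to a barrier of 4.7 kcal/mol in the gas phase, the pentafluorophenyl member to one of 7.1 kcal/mol; the gap is 2.4 kcal/mol, and the lower barrier is the 3-cyanophenyl member's.

The barriers in a conductor-like polarizable continuum model of toluene are 5.6 kcal/mol for the 3-cyanophenyl member and 8.3 kcal/mol for the pentafluorophenyl member; between the two lies a gap of 2.7 kcal/mol, the 3-cyanophenyl member being the lower.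

The change from the gas phase to the conductor-like model of toluene moves the 3-cyanophenyl member's barrier by +0.9 kcal/mol and the pentafluorophenyl member's by +1.2 kcal/mol; the pentafluorophenyl member's barrier less the 3-cyanophenyl member's makes a gap of +2.4 kcal/mol before the change and of +2.7 kcal/mol after, a move of 0.3 kcal/mol.

For the 182 pairs counted in this class, which 134 reactions make up, 1.1 kcal/mol is the median size of a barrier's move and 0.3 kcal/mol that of a gap's; eight of ten gaps move by 0.6 kcal/mol or less; taken over the 117 pairs whose gap is called in the gas phase: the same order in the conductor-like model of toluene in 110, the other order in none, too close to call in 7; this pair is one of those counted.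

With a further pair of the class in view, the gap in the conductor-like model of toluene is usually found within 0.6 kcal/mol of the gap in the gas phase; a single barrier is another matter: its median move, 1.1 kcal/mol, is at least twice the gap's, 0.3 kcal/mol; how true the continuum model is lies outside these numbers.

This pair's gap moves by 0.3 kcal/mol, within the allowance of 0.6 kcal/mol; and the order stands: the lower barrier is the 3-cyanophenyl member's in the gas phase and in the conductor-like model of toluene.

How often such an estimate holds was counted on some computed cases of the class; for further cases it may hold less often.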